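`O[CH:9]=[O:8].C#[C:5][C:3](C)=O`

Notes for later. The ring of four reacting atoms at the saddle point is C9, C5, C3, O8, closed back to C9. Written with labels, the step is `O[CH:9]=[O:8].C#[C:5][C:3](C)=O>>C#[C:5][CH:9](O)[O:8][C:3](C)=O`. The bonds that change in this step: a carbon-carbon bond forms, a carbon-oxygen bond forms, a carbon-carbon bond breaks and a carbon-oxygen double bond becomes a single bond; the members of its class, steps that start from two molecules, drawn from a public data set and recomputed here, share this pattern. For the class it counts which bonds change and which of them share an atom, nothing else in the molecules; no member has more than 10 non-hydrogen atoms.

First molecule: formic acid, `O[CH:9]=[O:8]`. Its carbon is C9, which bears one hydrogen, a hydroxyl group and O8, the carbonyl oxygen, held by a double bond. Second molecule: a methyl ketone, `C#[C:5][C:3](C)=O`, with a terminal alkyne on its carbonyl carbon. That carbonyl carbon is C3, bearing the methyl group, its own oxygen and C5. C5 is the inner alkyne carbon: it carries no hydrogen and is triple-bonded to the end carbon, which carries the one hydrogen of the alkyne.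

C3-C5 breaks. C9-C5 forms, a new carbon-carbon bond from the acid carbon to the alkyne. C3-O8 forms, a new bond from the acyl carbon to the former carbonyl oxygen of the acid. C9-O8 drops to a single bond. What is new in the product, `C#[C:5][CH:9](O)[O:8][C:3](C)=O`: C9 is now a saturated carbon bearing an ethynyl group, and O8 bridges C9 and C3 as the single-bonded oxygen of an acetate ester.

Measured from the separated molecules, the two barriers share one level, B3LYP-D3(BJ)/def2-SVP, which also gave geometries and harmonic frequencies; each gas counts as ideal, 1 atm, 298.15 K; in this class two molecules meet at the saddle point. A Gibbs free energy of activation adds to the electronic barrier the changes in zero-point energy, thermal enthalpy and, times minus the temperature, entropy. In free energy the barrier of this step reads 66.3 kcal/mol, in electronic energy 53.7 kcal/mol: they differ by the correction, +12.6 kcal/mol. By itself the entropy term is +12.8 kcal/mol: two molecules that moved freely are one unit at the saddle point, and that motion is now vibration. Among 72 steps of this class the correction runs from +11.1 kcal/mol to +15.2 kcal/mol in four cases of five, with +13.2 kcal/mol as its median; the step told here lies inside that range. With 13.2 kcal/mol added, the electronic barrier met the barrier in free energy within 2.1 kcal/mol in at least four of five counted steps; the same serves for a further step of the class. This step's own sum, 66.9 kcal/mol, misses the computed 66.3 kcal/mol by 0.6 kcal/mol: inside the margin.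

How often such an estimate holds was counted on some computed cases of the class; for further cases it may hold less often.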